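Start with what the drawing itself holds: `C[Si](C)(C)[C@@H:4]([CH2:2][CH:8]=[CH2:3])[C:7](Cl)=[CH2:5]>>C[Si](C)(C)/[CH:4]=[C:7](\Cl)[CH2:5][CH2:3][CH:8]=[CH2:2]`. C4 carries the trimethylsilyl group and a hydrogen, and it is joined to C2 and to C7. C7 carries the chlorine and is drawn double to C5. C2 is a methylene group joined to C8, which is drawn double to C3. As drawn, from left to right, this step is a Cope rearrangement.

What has to change? C2-C4 breaks and C3-C5 forms. In the same step, C8-C2 and C4-C7 each rise to a double bond, while C3-C8 and C7-C5 each drop to a single bond. At the transition state the reacting atoms form a ring of six atoms, and its shape is a boat: they lie roughly as in the boat form of cyclohexane, not as in its chair form.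

What might one expect of the climb? The boat should cost extra energy because the two allyl halves would repel each other through their central carbons. The forecaster reasoned that the silyl group on C4 should donate electron density into a developing partial radical there. It reasoned that the chlorine on C7 should help the partly delocalised allyl fragment through its lone pairs. The forecaster concluded that both effects should lower the barrier and that the boat penalty would remain.

And the two ends of the step? The forecaster reasoned that the less substituted alkene of the reactant would give way to a more substituted one bearing chlorine and silicon. It concluded that this trade should make the step downhill.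

Any number needs its convention stated, so what is being counted, and from where? The setting, unless another is named: electronic energy, ωB97M-V/def2-TZVP//B3LYP-D3(BJ)/def2-SVP, the gas phase, with a barrier measured from the reactant at its lowest located minimum. The calculation finds a 41.7 kcal/mol barrier at ωB97M-V/def2-TZVP//B3LYP-D3(BJ)/def2-SVP in the gas phase, in electronic energy, above the reactant at its lowest located minimum. On the climb, the blind forecast of 37.0 kcal/mol for the barrier in electronic energy above the reactant at its lowest located minimum at ωB97M-V/def2-TZVP//B3LYP-D3(BJ)/def2-SVP in the gas phase turned out 4.7 kcal/mol too low.

Does this figure depend on the level of theory? Keeping the structures of the saddle point and of the minima on both sides as B3LYP-D3(BJ)/def2-SVP gave them, the barrier in electronic energy above the reactant at its lowest located minimum in the gas phase is 35.4 kcal/mol at B3LYP-D3(BJ)/def2-SVP, 40.0 kcal/mol at M06-2X/6-311+G(d,p), 36.9 kcal/mol at PBE0-D3(BJ)/def2-TZVP, 43.4 kcal/mol at ωB97X-D/def2-SVP and 41.7 kcal/mol at ωB97M-V/def2-TZVP. How far does each of three levels stand from the one that supplied the geometries? To begin, set against B3LYP-D3(BJ)/def2-SVP, PBE0-D3(BJ)/def2-TZVP//B3LYP-D3(BJ)/def2-SVP raises the barrier, counted from the reactant at its lowest located minimum, by 1.5 kcal/mol; both barriers are in electronic energy in the gas phase. Next, set against B3LYP-D3(BJ)/def2-SVP, M06-2X/6-311+G(d,p)//B3LYP-D3(BJ)/def2-SVP raises the barrier, counted from the reactant at its lowest located minimum, by 4.6 kcal/mol; both barriers are in electronic energy in the gas phase. Finally, set against B3LYP-D3(BJ)/def2-SVP, ωB97X-D/def2-SVP//B3LYP-D3(BJ)/def2-SVP raises the barrier, counted from the reactant at its lowest located minimum, by 8.0 kcal/mol; both barriers are in electronic energy in the gas phase.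

Where does the step lead? The path has a reaction energy of -5.6 kcal/mol at ωB97M-V/def2-TZVP//B3LYP-D3(BJ)/def2-SVP in the gas phase, in electronic energy, between the minima at the two ends of the path. The calculation also has a reaction energy of -5.4 kcal/mol at B3LYP-D3(BJ)/def2-SVP in the gas phase, in electronic energy, between the minima at the two ends of the path. The step then shows a reaction energy of -2.8 kcal/mol at ωB97M-V/def2-TZVP//B3LYP-D3(BJ)/def2-SVP in the gas phase, in electronic energy, between the reactant and the product, each at its lowest located minimum. The blind forecast of -7.0 kcal/mol for the reaction energy in electronic energy between the reactant and the product, each at its lowest located minimum at ωB97M-V/def2-TZVP//B3LYP-D3(BJ)/def2-SVP in the gas phase turned out 4.2 kcal/mol too low.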